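`O=[C:3]1[CH:9]=[C:2](OC(F)(F)F)[C@H:8]1F`

C3-C8 has to break in `O=[C:3]1[CH:9]=[C:2](OC(F)(F)F)[C@H:8]1F>>O=[C:3]=[CH:9]/[C:2](OC(F)(F)F)=[CH:8]\F`, while C3-C9 and C2-C8 have to become double bonds and C9-C2 a single bond. As drawn, from left to right, this step is an electrocyclic ring opening of a cyclobutenone to a vinylketene. The reactant `O=[C:3]1[CH:9]=[C:2](OC(F)(F)F)[C@H:8]1F` is a four-membered carbon ring with a ketone in it. Going round from the carbonyl carbon C3, the ring runs through C9, C2 and C8 and closes back on C3. C9 carries one hydrogen. C2 carries a trifluoromethoxy group, joined through its oxygen. C8 carries one hydrogen and one fluorine and is the stereocentre of the molecule, drawn with a fixed configuration. The product `O=[C:3]=[CH:9]/[C:2](OC(F)(F)F)=[CH:8]\F` is an open chain of the same four carbons, running C3, C9, C2, C8. C3 is the ketene carbon, with double bonds to its oxygen and to C9. C8 stands at the other end as an alkene carbon bearing its hydrogen and fluorine, and it is a stereocentre no longer. In its place the drawing fixes the geometry of the double bond between C2 and C8. C2 is the inner alkene carbon, bearing the trifluoromethoxy group and linked to C9 by the single bond of the chain. A reaction energy is the difference between the reactant and the product, each at its lowest located minimum; only the level of the energy changes: the geometries are those of B3LYP-D3(BJ)/def2-SVP; all energies are electronic energies in the gas phase. From B3LYP-D3(BJ)/def2-SVP to ωB97M-V/def2-TZVP this step's reaction energy goes from -2.7 kcal/mol to 1.6 kcal/mol; that is a shift of +4.3 kcal/mol; the reaction energy's sign turns between the two levels. For this class (919 counted steps), the shift has its median at +2.6 kcal/mol; +1.2 kcal/mol to +4.1 kcal/mol holds eight of ten; among those counted, this step lies over that span. Given a further step of the class, the class's rule gives its reaction energy at ωB97M-V/def2-TZVP as the one at B3LYP-D3(BJ)/def2-SVP plus 2.6 kcal/mol, allowing 1.5 kcal/mol, that span's farthest reach from its median; the margin tells how well the one level can stand in for the other in this class, not how accurate either is. On this step: -2.7 kcal/mol plus 2.6 kcal/mol gives -0.1 kcal/mol, where ωB97M-V/def2-TZVP gives 1.6 kcal/mol; 1.7 kcal/mol apart, outside the margin.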